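Start with the reactant as drawn, `C[C:9](=[C:8]=N)[N:2]=[O:1]`. C9 carries three things: a methyl group, the nitroso group through N2, and a double bond to C8. C8 is the middle carbon of a cumulated unit, doubly bonded to C9 on one side and to an unsubstituted imine nitrogen on the other. O1 sits at the outer end of the nitroso group, so O1, N2, C9 and C8 make an unbroken chain of four atoms. In the product, `[H]/N=[C:8]1\[O:1][N:2]=[C:9]1C`, the two ends of that chain are joined. The bond C8-O1 forms. Along the chain, C9-C8 drops to a single bond, C9-N2 rises to a double bond, and N2-O1 drops to a single bond. The imine nitrogen stays outside the ring, still doubly bonded to C8. At the transition state the reacting atoms form a ring of four atoms.

What would one expect from the drawing alone? The forecaster reasoned that the oxygen end should act as the nucleophile and the cumulated carbon as the electrophile. It reasoned that an in-plane lone pair on oxygen could make the bond without much twisting of the pi system. The forecaster thought the small ring of the product would be costly to build, and it reasoned that the cumulated unit would have to bend as well. The forecaster concluded that the closure would give back no energy to speak of, so the transition state should come late, with the ring almost shut. It expected the bending at C8 to go along with the bond making, so the path should run in one stage. Weighing the cost of the ring against the good pairing of the ends, the forecaster guessed a fairly high barrier.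

Now to the path itself, with two conventions set down beforehand: energies are given in electronic energy at B3LYP-D3(BJ)/def2-SVP in the gas phase, unless something else is named, and a barrier is counted from the minimum at the reactant end of the path, and bond orders are Wiberg bond orders in the IAO basis and charges are IAO charges. The thing to watch is the gap between the two chain ends. The opening of the stretch is the place to begin: at 2% of the stretch of the path in which the bonds change the electronic energy at B3LYP-D3(BJ)/def2-SVP in the gas phase is 5.9 kcal/mol above the minimum at the reactant end of the path, with C8-O1 at 2.30 Å (bond order 0.13). Next, look at the same contact at the top of the profile, where at 29% of that stretch the energy is 11.4 kcal/mol, with C8-O1 at 2.07 Å (bond order 0.36). Where the saddle point lies: the blind forecast that the transition state would be late does not hold: judged by how far the bond changes have come, the transition state is early. On the course of the path, the forecast that the path would run in one stage holds: the path has a single stage. The climb comes out as an 11.4 kcal/mol barrier in electronic energy above the minimum at the reactant end of the path at B3LYP-D3(BJ)/def2-SVP in the gas phase, and single points on the same geometries give a 12.2 kcal/mol barrier in electronic energy above the minimum at the reactant end of the path at ωB97M-V/def2-TZVP//B3LYP-D3(BJ)/def2-SVP in the gas phase. The blind forecast of 26.0 kcal/mol for the barrier in electronic energy above the minimum at the reactant end of the path at B3LYP-D3(BJ)/def2-SVP in the gas phase was 14.6 kcal/mol too high.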